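`C1CC1[N+:7](=[CH2:3])[O-:9].N#CC[C:4]#[CH:1]`

Student: What happens to this cycloaddition when the group on C4 is cyanomethyl and not difluoromethyl?

Tutor: Start with the ring of five atoms in which the bonds change: C3, N7 and O9 of `C=[N+]([O-])C1CC1`, with C1 and C4 of the alkyne. Here is the cyanomethyl member, drawn with its labels: `C1CC1[N+:7](=[CH2:3])[O-:9].N#CC[C:4]#[CH:1]>>N#CC[C:4]1=[CH:1][CH2:3][N:7](C2CC2)[O:9]1`. And here is the difluoromethyl member: `C1CC1[N+:7](=[CH2:3])[O-:9].FC(F)[C:4]#[CH:1]>>FC(F)[C:4]1=[CH:1][CH2:3][N:7](C2CC2)[O:9]1`. Read the two drawings side by side. In both, C3-C1 is a new bond, O9-C4 is a new bond, C1-C4 drops from a triple to a double bond, and C3-N7 drops to a single bond. The cyclopropyl ring on N7 and the methylene end C3 belong to both members.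

The product of the cyanomethyl member, `N#CC[C:4]1=[CH:1][CH2:3][N:7](C2CC2)[O:9]1`, has a five-membered ring, and the product of the difluoromethyl member, `FC(F)[C:4]1=[CH:1][CH2:3][N:7](C2CC2)[O:9]1`, has the same ring. The group that varies stands directly on C4, one of the atoms that takes on a new bond. In one member, that group is a methylene carrying a cyano group. In the other, it is a carbon carrying two fluorines.

That leaves three questions for you. What happens to the barrier? What do the reacting atoms look like at each transition state? Where does each step end?

Take the barrier to begin with. Energies are given in electronic energy at ωB97M-V/def2-TZVP//B3LYP-D3(BJ)/def2-SVP in the gas phase and a barrier is counted from the separated molecules, unless something else is named. From the difluoromethyl member to the cyanomethyl member the barrier in electronic energy above the separated molecules at ωB97M-V/def2-TZVP//B3LYP-D3(BJ)/def2-SVP in the gas phase goes up by 1.3 kcal/mol, from 9.0 kcal/mol to 10.3 kcal/mol.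

Now look at the transition states, where the bond orders are of Wiberg's kind, in the IAO basis and the charges are IAO charges, at B3LYP-D3(BJ)/def2-SVP. How far along the path do they lie? In the calculation, the transition state is early in both members.

The group stands on C4, and O9 is the atom that bonds to it. What charge sits on C4? Here, the charge on C4 at the transition state of the cyanomethyl member, 0.02 e, is more positive than that at the transition state of the difluoromethyl member, -0.03 e.

The bond from C3 closes onto C1, the other carbon of the alkyne. What charge sits there? On this atom, the charge on C1 at the transition state of the difluoromethyl member, -0.22 e, is more positive than that at the transition state of the cyanomethyl member, -0.25 e.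

What about the two forming bonds and the atoms of the other molecule? Comparing them, the two members are about the same in the mean share of their change in bond order that the two forming bonds have made, the charge on C3, the charge on O9 and the synchronicity, all at the transition state.

Now the end of the step, the product ring. Here, the reaction energy in electronic energy between the separate, relaxed molecules of the two sides at ωB97M-V/def2-TZVP//B3LYP-D3(BJ)/def2-SVP in the gas phase for the difluoromethyl member, -54.9 kcal/mol, and that for the cyanomethyl member, -55.4 kcal/mol, are about the same.

One pair of barriers remains for you to set beside the first pair. In the calculation, the barrier in electronic energy above the separated molecules at B3LYP-D3(BJ)/def2-SVP in the gas phase for the difluoromethyl member, 3.3 kcal/mol, is lower than that for the cyanomethyl member, 5.4 kcal/mol.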